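Which groups sit on or next to the reacting atoms in `C[Si](C)(C)[C:7]1=[CH:2][C@@H:4]2[O:3][C:8](=O)[C@@:10]1(F)[CH:9]=[CH:11]2>>O=[C:8]=[O:3].C[Si](C)(C)[c:7]1[c:10](F)[cH:9][cH:11][cH:4][cH:2]1`? C10 carries the fluorine and the carbonyl carbon C8. Next to C10 stands C7, which carries the trimethylsilyl group, so fluorine and silicon sit on adjacent ring carbons. C4 carries one hydrogen and the oxygen O3. C8 bears a carbonyl oxygen as well as O3, so C8 and O3 form an ester link that joins C10 to C4.

How is the reactant built around these atoms? C4 and C10 are the two bridgehead carbons, and three bridges run between them. One bridge is the double bond of C2 and C7, one is the double bond of C9 and C11, and one is the ester link. Each of the three bridges holds two atoms, so every ring of the drawn frame has six members.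

Which bonds must break? Two single bonds tie the ester link to the rest of the frame. C10-C8 breaks and C4-O3 breaks in the same step. C8, O3 and the carbonyl oxygen depart as carbon dioxide, `O=[C:8]=[O:3]`, and O3-C8 rises to a double bond.

What becomes of the carbon ring? It remains as the benzene ring of `C[Si](C)(C)[c:7]1[cH:2][cH:4][cH:11][cH:9][c:10]1F`. C10 keeps its fluorine, C7 keeps its trimethylsilyl group and C4 keeps its hydrogen. C10-C7, C10-C9, C11-C4 and C4-C2, single bonds as drawn in the reactant, each gain double-bond character. C7-C2 and C9-C11, the two double bonds as drawn, end as bonds of the benzene ring.

How high is the barrier of this step?

Energies are electronic, at B3LYP-D3(BJ)/def2-SVP; the barrier is counted from the minimum at the reactant end of the path; each number in a solvent rests on single points at the gas-phase geometries and is set against the gas phase; 0.5 kcal/mol or less counts as about the same. The calculation finds for this step a barrier of 13.2 kcal/mol in the gas phase.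

In acetonitrile the conductor-like model lowers the barrier by 1.0 kcal/mol and SMD lowers it by 0.8 kcal/mol. In toluene the conductor-like model lowers the barrier by 0.5 kcal/mol and SMD lowers it by 0.4 kcal/mol: both count as about the same as in the gas phase. Between the two solvents in the conductor-like model the barrier differs by 0.5 kcal/mol, which counts as about the same.

The charges are IAO charges. The labelled atoms are C2, C4, C7, C9, C10 and C11 of the carbon ring as drawn, plus C8 and O3 of the ester link; at them C10-C8 and C4-O3 break, and C10-C9, C10-C7, C11-C4, C4-C2, O3-C8, C9-C11 and C7-C2 change their bond order. The labelled atoms bear about as much charge, whatever its sign, at the transition state as at the reactant end of the path. Of every 100 steps computed alike whose labelled atoms bear about as much charge, signs aside, at the transition state, acetonitrile in the conductor-like model lowers the barrier in 51, leaves it about the same in 33 and raises it in 16: this step is one of the 51 with the lower barrier; in SMD acetonitrile lowers this step's barrier.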